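`C[C@@H:2]1[N:1]=[N:6][CH2:7][CH:8]=[C:5]1C1CC1>>C/[CH:2]=[C:5](/C1CC1)[CH:8]=[CH2:7].[N:1]#[N:6]`

`C[C@@H:2]1[N:1]=[N:6][CH2:7][CH:8]=[C:5]1Br>>C/[CH:2]=[C:5](/Br)[CH:8]=[CH2:7].[N:1]#[N:6]`

As drawn, from left to right, either reaction is a retro-Diels-Alder loss of dinitrogen from a 3,6-dihydropyridazine to a diene.

The one change between the two structures is the group on C5: a cyclopropyl ring in the cyclopropyl member, a bromine atom in the bromo member. Each reactant is a six-membered ring with two neighbouring nitrogens. Walking round it, N1 is double-bonded to N6, N6 is joined to the methylene carbon C7, C7 is joined to C8, C8 is double-bonded to C5, C5 is joined to C2, and C2, which carries a methyl group and a hydrogen, closes the ring onto N1. In both reactions the same two bonds break, C2-N1 and C7-N6. The other ring bonds change as drawn: C2-C5 rises to a double bond, C8-C7 rises to a double bond, C5-C8 drops to a single bond, and N6-N1 becomes a triple bond. The group on C5 sits on neither breaking bond; C5 stands right next to C2, an atom that loses its bond to N1. The products are dinitrogen, made of N1 and N6, and an open-chain diene running C2, C5, C8, C7, with the methyl group on C2, the varied group on C5, and C7 as a methylene end.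

Every barrier below is an electronic energy at B3LYP-D3(BJ)/def2-SVP; one set of geometries, from the gas phase, serves both media; either member's barrier starts from the reactant at its lowest located minimum; which barrier is the lower is said only for gaps over 1.0 kcal/mol. The cyclopropyl member comes to a barrier of 14.1 kcal/mol in the gas phase, the bromo member to one of 13.1 kcal/mol: the two lie 1.0 kcal/mol apart, too close to call. In a conductor-like polarizable continuum model of acetonitrile the barrier is 15.9 kcal/mol for the cyclopropyl member and 14.8 kcal/mol for the bromo member, a gap of 1.1 kcal/mol with the bromo member as the lower. Between the gas phase and the conductor-like model of acetonitrile the two barriers move by +1.8 kcal/mol (the cyclopropyl member) and +1.7 kcal/mol (the bromo member); the gap, the bromo member's barrier less the cyclopropyl member's, goes from -1.0 kcal/mol to -1.1 kcal/mol: a move of 0.1 kcal/mol. For the 315 pairs counted in this class, which 253 reactions make up, the median size of a barrier's move is 1.9 kcal/mol, that of a gap's move 0.4 kcal/mol; 0.8 kcal/mol or less holds for eight of ten gaps; 144 of the pairs have a gap that is called in the gas phase: in the conductor-like model of acetonitrile the order is kept in 124 of these, turned round in 1 and too close to call in 19; this pair is among those counted. With a further pair of the class in view, what the gap is in the gas phase serves as the estimate in the conductor-like model of acetonitrile, and 0.8 kcal/mol is what eight of ten keep within; a barrier by itself moves by 1.9 kcal/mol in the median, at least twice as far as a gap (0.4 kcal/mol); these numbers leave aside how near the continuum model comes to the truth. Here the gap moves by 0.1 kcal/mol and so lies within the 0.8 kcal/mol that eight of ten keep; and an order that cannot be called in the gas phase is called in the conductor-like model of acetonitrile: the lower barrier is the bromo member's.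

How often such an estimate holds was counted on some computed cases of the class; for further cases it may hold less often.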